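`C=CC[N:9]=[N+:3]=[N-:1].Clc1ccc([C:4]#[CH:5])cc1`

Start with what you can read off the drawing. N9, at the end of the azide, carries the allyl group, C4 carries the para-chlorophenyl ring, and C5 carries only a hydrogen. Here is the step as drawn: `C=CC[N:9]=[N+:3]=[N-:1].Clc1ccc([C:4]#[CH:5])cc1>>C=CC[n:9]1[n:3][n:1][cH:5][c:4]1-c1ccc(Cl)cc1`. The step drawn here, read from left to right, is a 1,3-dipolar cycloaddition of an azide to an alkyne. What has to happen? N9-C4 and N1-C5 are the new bonds, and the product holds a ring of five atoms. The allyl group and the aryl ring end up on neighbouring ring atoms, N9 and C4.

What would you expect from the structures alone? The forecaster reasoned that distortion should set most of the barrier. It expected the bending of the azide and the alkyne to be the main cost. It judged that neither partner was strongly activated. The forecaster expected the allyl chain beside the aryl ring to push the barrier up. For the reaction energy, the forecaster reasoned that two pi bonds would be traded for two sigma bonds. It expected the new five-membered ring to add extra stabilization.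

So how high is the barrier? What follows is electronic energy at ωB97M-V/def2-TZVP on geometries from B3LYP-D3(BJ)/def2-SVP in the gas phase, with each barrier counted from the separated molecules, wherever nothing else is named. The calculation gives an 18.7 kcal/mol barrier at ωB97M-V/def2-TZVP//B3LYP-D3(BJ)/def2-SVP in the gas phase, in electronic energy, above the separated molecules. The blind forecast of 25.0 kcal/mol for the barrier in electronic energy above the separated molecules at ωB97M-V/def2-TZVP//B3LYP-D3(BJ)/def2-SVP in the gas phase proved 6.3 kcal/mol too high.

Now go through the kinds of energy. Zero-point energy is the vibrational energy that a molecule keeps even at absolute zero. Include it and you arrive at a 19.3 kcal/mol barrier at ωB97M-V/def2-TZVP//B3LYP-D3(BJ)/def2-SVP in the gas phase, in electronic energy with zero-point energy, above the separated molecules. Enthalpy brings a 19.0 kcal/mol barrier at ωB97M-V/def2-TZVP//B3LYP-D3(BJ)/def2-SVP in the gas phase, in enthalpy, above the separated molecules. What about free energy? You find a 31.3 kcal/mol barrier at ωB97M-V/def2-TZVP//B3LYP-D3(BJ)/def2-SVP in the gas phase, in free energy (harmonic, 1 atm), above the separated molecules. Treat the low modes differently and you read a 32.6 kcal/mol barrier at ωB97M-V/def2-TZVP//B3LYP-D3(BJ)/def2-SVP in the gas phase, in free energy (low modes after Grimme, 1 atm), above the separated molecules. Change the standard state as well, and the value is a 30.7 kcal/mol barrier at ωB97M-V/def2-TZVP//B3LYP-D3(BJ)/def2-SVP in the gas phase, in free energy (low modes after Grimme, 1 M), above the separated molecules.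

From where do you count? Everything so far starts from the separated molecules. The two partners can also form a complex, and that zero yields a 23.2 kcal/mol barrier at ωB97M-V/def2-TZVP//B3LYP-D3(BJ)/def2-SVP in the gas phase, in electronic energy, above the complex of the two partners. Back in free energy, the same zero yields a 24.3 kcal/mol barrier at ωB97M-V/def2-TZVP//B3LYP-D3(BJ)/def2-SVP in the gas phase, in free energy (low modes after Grimme, 1 M), above the complex of the two partners.

Where does the step lead? The step has a reaction energy of -69.6 kcal/mol at ωB97M-V/def2-TZVP//B3LYP-D3(BJ)/def2-SVP in the gas phase, in electronic energy, between the minima at the two ends of the path. Another functional gives a reaction energy of -67.1 kcal/mol at B3LYP-D3(BJ)/def2-SVP in the gas phase, in electronic energy, between the minima at the two ends of the path. The step also has a reaction energy of -74.8 kcal/mol at ωB97M-V/def2-TZVP//B3LYP-D3(BJ)/def2-SVP in the gas phase, in electronic energy, between the separate, relaxed molecules of the two sides. The blind forecast of -62.0 kcal/mol for the reaction energy in electronic energy between the separate, relaxed molecules of the two sides at ωB97M-V/def2-TZVP//B3LYP-D3(BJ)/def2-SVP in the gas phase proved 12.8 kcal/mol too high.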